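`COC/[CH:3]=[CH:4]/[CH:2]=[CH:5]/C.FC[CH:9]=[O:7]`

Let us read the board first. C3 and C5 are the two ends of the diene: C3 carries a methoxymethyl group and C5 carries a methyl group. C9 is the carbonyl carbon of the aldehyde, it carries a fluoromethyl group, and O7 is its oxygen. Written out with labels, the step is `COC/[CH:3]=[CH:4]/[CH:2]=[CH:5]/C.FC[CH:9]=[O:7]>>COC[C@H:3]1[CH:4]=[CH:2][C@@H:5](C)[O:7][C@H:9]1CF`.

The step drawn here, read from left to right, is a hetero-Diels-Alder reaction of a diene with a heterodienophile.

Two bonds form, C3-C9 and C5-O7. C4-C2 rises to a double bond. C3-C4 and C2-C5 drop to single bonds, and C9-O7 drops to a single bond. At the saddle point the reacting atoms form a ring of six atoms, in the endo shape.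

How high should this climb be? The forecaster reasoned that the fluorine would pull electron density from the carbonyl and help the attack of the diene at C9. It judged that a neutral carbonyl without a Lewis acid would still be a poor dienophile. The forecaster concluded that this weakness would outweigh the help from fluorine. For the overall step, it expected two pi bonds to be traded for two new single bonds. It expected a downhill step, with the lost carbonyl pi bond costing part of the gain.

Now we turn to the calculation. Unless the sentence names something else, read every energy as electronic energy at ωB97M-V/def2-TZVP on geometries from B3LYP-D3(BJ)/def2-SVP in the gas phase and every barrier as measured from the separated molecules. For the saddle point we find a barrier of 19.1 kcal/mol in electronic energy above the separated molecules at ωB97M-V/def2-TZVP//B3LYP-D3(BJ)/def2-SVP in the gas phase.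

The blind forecast of 25.0 kcal/mol for the barrier in electronic energy above the separated molecules at ωB97M-V/def2-TZVP//B3LYP-D3(BJ)/def2-SVP in the gas phase was 5.9 kcal/mol too high.

Let us keep this saddle point and change the kind of energy. With zero-point energy we write a barrier of 21.9 kcal/mol in electronic energy with zero-point energy above the separated molecules at ωB97M-V/def2-TZVP//B3LYP-D3(BJ)/def2-SVP in the gas phase. Enthalpy gives a barrier of 20.7 kcal/mol in enthalpy above the separated molecules at ωB97M-V/def2-TZVP//B3LYP-D3(BJ)/def2-SVP in the gas phase. Free energy brings us to a barrier of 35.9 kcal/mol in free energy (harmonic, 1 atm) above the separated molecules at ωB97M-V/def2-TZVP//B3LYP-D3(BJ)/def2-SVP in the gas phase.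

The treatment of low modes after Grimme gives each vibration an entropy between that of a harmonic oscillator and that of a free rotor, closer to the rotor the softer the vibration, while zero-point energy and enthalpy stay harmonic. On the board this becomes a barrier of 36.1 kcal/mol in free energy (low modes after Grimme, 1 atm) above the separated molecules at ωB97M-V/def2-TZVP//B3LYP-D3(BJ)/def2-SVP in the gas phase. The other standard state gives a barrier of 34.0 kcal/mol in free energy (harmonic, 1 M) above the separated molecules at ωB97M-V/def2-TZVP//B3LYP-D3(BJ)/def2-SVP in the gas phase. With the low modes treated as above, we have a barrier of 34.2 kcal/mol in free energy (low modes after Grimme, 1 M) above the separated molecules at ωB97M-V/def2-TZVP//B3LYP-D3(BJ)/def2-SVP in the gas phase.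

Next comes the level of theory. Keeping the structures of the saddle point and of the minima on both sides as B3LYP-D3(BJ)/def2-SVP gave them, the barrier in electronic energy above the separated molecules in the gas phase is 13.3 kcal/mol at B3LYP-D3(BJ)/def2-SVP, 11.7 kcal/mol at PBE0-D3(BJ)/def2-SVP, 15.6 kcal/mol at PBE0-D3(BJ)/def2-TZVP, 21.1 kcal/mol at ωB97X-D/def2-TZVP and 19.1 kcal/mol at ωB97M-V/def2-TZVP. Set against the level of the geometry, in electronic energy in the gas phase, the change from B3LYP-D3(BJ)/def2-SVP to PBE0-D3(BJ)/def2-SVP//B3LYP-D3(BJ)/def2-SVP lowers the barrier, counted from the separated molecules, by 1.6 kcal/mol. With the triple-zeta basis, in electronic energy in the gas phase, the change from B3LYP-D3(BJ)/def2-SVP to PBE0-D3(BJ)/def2-TZVP//B3LYP-D3(BJ)/def2-SVP raises the barrier, counted from the separated molecules, by 2.3 kcal/mol. For the remaining functional in this comparison, in electronic energy in the gas phase, the change from B3LYP-D3(BJ)/def2-SVP to ωB97X-D/def2-TZVP//B3LYP-D3(BJ)/def2-SVP raises the barrier, counted from the separated molecules, by 7.8 kcal/mol.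

Solvent comes last. Going from the gas phase to a conductor-like polarizable continuum model of toluene at B3LYP-D3(BJ)/def2-SVP, in electronic energy, moves the barrier, counted from the separated molecules, by 0.9 kcal/mol: the two values count as about the same. Then, going from the gas phase to the SMD (solvation model based on density) continuum model of toluene at B3LYP-D3(BJ)/def2-SVP, in electronic energy, raises the barrier, counted from the separated molecules, by 1.7 kcal/mol. The next pair goes beneath these two. Going from the gas phase to a conductor-like polarizable continuum model of acetonitrile at B3LYP-D3(BJ)/def2-SVP, in electronic energy, raises the barrier, counted from the separated molecules, by 1.6 kcal/mol. Then, going from the gas phase to the SMD (solvation model based on density) continuum model of acetonitrile at B3LYP-D3(BJ)/def2-SVP, in electronic energy, raises the barrier, counted from the separated molecules, by 2.2 kcal/mol.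

Where does the step lead? We find a reaction energy that comes to -18.9 kcal/mol in electronic energy between the minima at the two ends of the path at B3LYP-D3(BJ)/def2-SVP in the gas phase. The path shows a reaction energy that comes to -21.1 kcal/mol in electronic energy between the minima at the two ends of the path at ωB97M-V/def2-TZVP//B3LYP-D3(BJ)/def2-SVP in the gas phase. The two sides show a reaction energy that comes to -31.8 kcal/mol in electronic energy between the separate, relaxed molecules of the two sides at ωB97M-V/def2-TZVP//B3LYP-D3(BJ)/def2-SVP in the gas phase.

The blind forecast of -16.0 kcal/mol for the reaction energy in electronic energy between the separate, relaxed molecules of the two sides at ωB97M-V/def2-TZVP//B3LYP-D3(BJ)/def2-SVP in the gas phase was 15.8 kcal/mol too high.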